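The ring of atoms in which the bonds change is assembled from two molecules, and the reaction reads `Cl[C:1]#[N+:8][O-:7].c1coc([C:6]#[N:9])n1>>Cl[c:1]1[n:8][o:7][c:6](-c2ncco2)[n:9]1`. The step drawn here, read from left to right, is a 1,3-dipolar cycloaddition of a nitrile oxide to a cyano group. On the left stands the nitrile oxide `Cl[C:1]#[N+:8][O-:7]`, a chain of C1, N8 and O7 with a triple bond C1-N8 and a single bond N8-O7; N8 carries a formal positive charge and O7 a formal negative one. Its partner, `c1coc([C:6]#[N:9])n1`, is an oxazole ring that bears a cyano group, whose carbon C6 is triply bonded to N9. On the right stands one molecule, `Cl[c:1]1[n:8][o:7][c:6](-c2ncco2)[n:9]1`, in which an oxadiazole ring of five atoms is linked to the oxazole ring. Two bonds are new on this side: C1-N9 forms between the nitrile oxide carbon and the cyano nitrogen, and O7-C6 forms between the nitrile oxide oxygen and the cyano carbon. No bond is gone from the drawing. With the new ring written in alternating single and double bonds, C1-N8 drops to a double bond and N9-C6 drops to a double bond. The formal charges on N8 and O7 are absent from the product. Chlorine sits on C1, and the oxazole ring sits on C6. In this class two molecules become one; a single level serves throughout, B3LYP-D3(BJ)/def2-SVP in the gas phase, for geometries and harmonic frequencies too; both reaction energies are taken between the separate, relaxed molecules of the two sides, the reactant side's energy being taken off the product side's. This step has an electronic reaction energy of -65.0 kcal/mol; with zero-point energy it stands at -61.1 kcal/mol: a correction of +3.9 kcal/mol. The correction is a change in zero-point energy, the energy that every vibration keeps even at absolute zero: two molecules end as one, so free motion has turned into further vibrations, and the product side holds more zero-point energy. Over 22,029 computed steps of every class in which two molecules become one (up to 28 non-hydrogen atoms), the median correction is +4.5 kcal/mol, four in five from +3.4 kcal/mol to +5.6 kcal/mol; without a class to go by, the estimate is the electronic reaction energy plus 4.5 kcal/mol, give or take 1.1 kcal/mol. That margin comes from the classes counted, most of them cycloadditions, and holds less often outside them. Set apart as this class, 66 counted steps show a median correction of +4.1 kcal/mol, with +3.7 kcal/mol to +5.3 kcal/mol for four in five; the step told here stands inside that range. With the class known, add 4.1 kcal/mol to a further step's electronic reaction energy to get the one with zero-point energy, with a margin of 1.2 kcal/mol, that range's farthest reach from its median; a margin here is on the correction alone, not on the reaction energy's own accuracy. Here the rule by the count of molecules yields -60.5 kcal/mol and the calculation -61.1 kcal/mol: a gap of 0.6 kcal/mol, inside that rule's margin of 1.1 kcal/mol. By the class's median, -65.0 kcal/mol plus 4.1 kcal/mol, the estimate for this step is -60.9 kcal/mol: a gap of 0.2 kcal/mol to the computed -61.1 kcal/mol, inside the class's margin of 1.2 kcal/mol; on this step the class's rule is the closer of the two.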